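Start with the bonds, and keep your finger on the labels. In `CC(C)(C)O/[CH:3]=[CH:7]/[CH2:5][O:9][C:2]#[N:1]` one new bond forms, N1-C3, and one bond breaks, O9-C5. That is the skeleton of the change, and the other four bonds adjust around it. The triple bond N1-C2 drops to a double bond. The single bond C2-O9 rises to a double bond. In the carbon chain C7-C3 drops to a single bond, while C5-C7 rises to a double bond. What do you have at the end? You have `CC(C)(C)O[C@@H:3]([CH:7]=[CH2:5])[N:1]=[C:2]=[O:9]`, in which the nitrogen end of the three-atom unit now sits on C3, the carbon that also carries the tert-butoxy group, and C5 has become a terminal methylene end.

Now count the atoms that take part: N1, C2, O9, C5, C7, C3. At the saddle point these reacting atoms form a ring of six atoms.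

What is still open? How high is the barrier of this step, and how does its value differ from one level of theory to another? For that you need a convention: the level is B3LYP-D3(BJ)/def2-SVP in the gas phase and the energies are given in electronic energy, unless something else is named; a barrier is counted from the reactant at its lowest located minimum. The saddle point and the minima on both sides were optimised there, and every other level is a single point on those structures.

How high is the climb at the geometry's own level? The calculation finds a barrier in electronic energy above the reactant at its lowest located minimum at B3LYP-D3(BJ)/def2-SVP in the gas phase that comes to 5.8 kcal/mol. Take the other levels one name after another. The next one yields a barrier in electronic energy above the reactant at its lowest located minimum at B3LYP/6-31G(d)//B3LYP-D3(BJ)/def2-SVP in the gas phase that comes to 6.9 kcal/mol. Then come two levels that share a name, with two basis sets. With the first basis set you get a barrier in electronic energy above the reactant at its lowest located minimum at M06-2X/6-31G(d)//B3LYP-D3(BJ)/def2-SVP in the gas phase that comes to 13.0 kcal/mol. With the second, the result is a barrier in electronic energy above the reactant at its lowest located minimum at M06-2X/6-311+G(d,p)//B3LYP-D3(BJ)/def2-SVP in the gas phase that comes to 11.4 kcal/mol. The remaining level returns a barrier in electronic energy above the reactant at its lowest located minimum at PBE0-D3(BJ)/def2-TZVP//B3LYP-D3(BJ)/def2-SVP in the gas phase that comes to 7.6 kcal/mol.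

And where does the step end up in energy? At the geometry's own level the computed value is a -25.0 kcal/mol reaction energy in electronic energy between the separate, relaxed molecules of the two sides at B3LYP-D3(BJ)/def2-SVP in the gas phase. Going through the levels in the same order, you meet a -22.0 kcal/mol reaction energy in electronic energy between the separate, relaxed molecules of the two sides at B3LYP/6-31G(d)//B3LYP-D3(BJ)/def2-SVP in the gas phase. After it stands a -20.6 kcal/mol reaction energy in electronic energy between the separate, relaxed molecules of the two sides at M06-2X/6-31G(d)//B3LYP-D3(BJ)/def2-SVP in the gas phase. Its partner has a -21.5 kcal/mol reaction energy in electronic energy between the separate, relaxed molecules of the two sides at M06-2X/6-311+G(d,p)//B3LYP-D3(BJ)/def2-SVP in the gas phase. The list closes with a -24.3 kcal/mol reaction energy in electronic energy between the separate, relaxed molecules of the two sides at PBE0-D3(BJ)/def2-TZVP//B3LYP-D3(BJ)/def2-SVP in the gas phase.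

Now the shifts of the barrier against the geometry's own level, same order again. In electronic energy in the gas phase, the change from B3LYP-D3(BJ)/def2-SVP to B3LYP/6-31G(d)//B3LYP-D3(BJ)/def2-SVP raises the barrier, counted from the reactant at its lowest located minimum, by 1.1 kcal/mol. In electronic energy in the gas phase, the change from B3LYP-D3(BJ)/def2-SVP to M06-2X/6-31G(d)//B3LYP-D3(BJ)/def2-SVP raises the barrier, counted from the reactant at its lowest located minimum, by 7.2 kcal/mol. In electronic energy in the gas phase, the change from B3LYP-D3(BJ)/def2-SVP to M06-2X/6-311+G(d,p)//B3LYP-D3(BJ)/def2-SVP raises the barrier, counted from the reactant at its lowest located minimum, by 5.6 kcal/mol. In electronic energy in the gas phase, the change from B3LYP-D3(BJ)/def2-SVP to PBE0-D3(BJ)/def2-TZVP//B3LYP-D3(BJ)/def2-SVP raises the barrier, counted from the reactant at its lowest located minimum, by 1.7 kcal/mol.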